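In `C/[C:3](=[N:7]\CC#N)[O:1][c:2]1ccccc1>>C[C:3]([N:7](CC#N)[c:2]1ccccc1)=[O:1]`, the bond C2-N7 forms and the bond C2-O1 breaks. As drawn, from left to right, this step is a Chapman rearrangement. The reactant is an aryl imidate. Its carbon C3 bears a methyl group, a single bond to O1 and a double bond to N7. O1 links C3 to C2, the ipso carbon of an unsubstituted phenyl ring, and N7 bears a cyanomethyl group, whose methylene carbon stands between N7 and the cyano group. O1 and N7 are both bonded to C3, so C2 passes from one end of the three-atom chain of O1, C3 and N7 to the other. In the same step, O1-C3 rises to a double bond and C3-N7 drops to a single bond. The product is an amide in which O1 is bonded to C3 alone, and N7 has three carbon partners: C3, C2 and the methylene carbon of the cyanomethyl group. Barriers are heights above the reactant at its lowest located minimum; every barrier here is an electronic energy at B3LYP-D3(BJ)/def2-SVP; the geometries are those optimised in the gas phase, and a solvent model enters by single-point energies on them. In the gas phase this step's barrier is 42.6 kcal/mol; in a conductor-like polarizable continuum model of toluene it is 42.0 kcal/mol, a shift of -0.6 kcal/mol with the change of medium. Taking the 151 counted steps of the class together, the shifts centre on a median of -1.1 kcal/mol, with eight of ten inside -1.9 kcal/mol to -0.6 kcal/mol; this step, itself counted, lies at the upper edge of that span. When a further step of the class is taken up, its barrier in the gas phase less 1.1 kcal/mol stands for the one in the conductor-like model of toluene; the margin that goes with the estimate is 0.8 kcal/mol (so far does the span reach from its median); the margin is on the shift alone, not on how true the continuum model is; the margin of this class is larger than half of its median shift (0.8 kcal/mol against 1.1 kcal/mol): in eight of ten counted steps the barrier shifts the same way, by -1.9 kcal/mol at one end and -0.6 kcal/mol at the other. With this step's own numbers the rule reads 42.6 kcal/mol less 1.1 kcal/mol, or 41.5 kcal/mol, beside 42.0 kcal/mol computed in the conductor-like model of toluene, and that leaves 0.5 kcal/mol, inside the margin; with nothing taken off the gap would be 0.6 kcal/mol.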